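In `C/[N:5]=[N+:7](\C)[N-:2]C.C[CH:6]=[CH2:9]>>C[N:5]1[N:7](C)[N:2](C)[C@@H:6](C)[CH2:9]1`, you have two bonds to make, N5-C9 and N2-C6. The step drawn here, read from left to right, is a 1,3-dipolar cycloaddition of an azimine to an alkene. What do you have on the left? The azimine `C/[N:5]=[N+:7](\C)[N-:2]C` is a chain of three nitrogens, N5, N7 and N2, with a double bond between N5 and N7, a positive charge on N7, a negative charge on N2 and a methyl group on each nitrogen. Its partner `[CH2:9]=[CH:6]C` is propene: C6 bears a methyl group and one hydrogen, and C9 is the methylene end of the double bond. And on the right? The product `C[C@H:6]1[CH2:9][N:5](C)[N:7](C)[N:2]1C` is a neutral, saturated ring of five atoms, three nitrogens and two carbons. What is gone? No bond breaks outright, but N5-N7 drops to a single bond, and so does C9-C6. The formal charges on N7 and N2 are gone as well. C6 is now a stereocentre, drawn as one configuration. Each reaction energy is taken between the separate, relaxed molecules of the two sides; one set of geometries, optimised at B3LYP-D3(BJ)/def2-SVP, serves both levels; all energies are electronic energies in the gas phase. This step's reaction energy reads -28.8 kcal/mol at B3LYP-D3(BJ)/def2-SVP and -21.4 kcal/mol at B3LYP-D3(BJ)/def2-TZVP; that is a shift of +7.4 kcal/mol. Over 232 counted steps of this class, the same change of level shifts the reaction energy by +10.0 kcal/mol in the median, by +8.5 kcal/mol to +11.5 kcal/mol in eight of ten; this step, one of those counted, lies under that span. For a further step in this class, the reaction energy at B3LYP-D3(BJ)/def2-TZVP is estimated as the one at B3LYP-D3(BJ)/def2-SVP plus 10.0 kcal/mol, usually to within 1.5 kcal/mol, that span's farthest reach from its median; the margin is on the shift between the two levels alone, not on how accurate either level is. Worked on this step, -28.8 kcal/mol plus 10.0 kcal/mol makes -18.8 kcal/mol, against -21.4 kcal/mol at B3LYP-D3(BJ)/def2-TZVP, 2.6 kcal/mol away, outside the margin.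

How often such an estimate holds was counted on some computed cases of the class; for further cases it may hold less often.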